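The bonds to be made in `C=C/[CH:5]=[N+:1](/C)[O-:3].C1COC([C:6]#[N:7])O1>>C=C[C@@H:5]1[N:1](C)[O:3][C:6](C2OCCO2)=[N:7]1` are C5-N7 and O3-C6, and none has to be broken outright. As drawn, from left to right, this step is a 1,3-dipolar cycloaddition of a nitrone to a nitrile.

What does the nitrone bring to the step? In `C=C/[CH:5]=[N+:1](/C)[O-:3]`, C5 carries one hydrogen and a vinyl group and is double-bonded to N1. N1 carries a methyl group and O3, with a formal positive charge on N1 and a formal negative charge on O3.

What does the nitrile bring? In `C1COC([C:6]#[N:7])O1`, a cyano group stands on a five-membered dioxolane ring. C6 is triple-bonded to N7 and joined to the ring carbon between the two ring oxygens.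

What stands on the product side? The two molecules have become one, `C=C[C@@H:5]1[N:1](C)[O:3][C:6](C2OCCO2)=[N:7]1`, with a new five-membered ring of C5, N1, O3, C6 and N7. C5-N1 drops to a single bond. N7-C6, triple in the nitrile, is a double bond here. The formal charges on N1 and O3 are gone.

What sits at the reacting atoms in the product? C5 bears a hydrogen and the vinyl group beside N1 and N7; with four different groups it is a stereocentre, drawn with one configuration. C6 bears the dioxolane ring, and N1 bears the methyl group.

Each reaction energy is taken between the separate, relaxed molecules of the two sides; the energies are electronic, in the gas phase; the two levels differ in how the energy is computed, not in the structures: the geometries are those of B3LYP-D3(BJ)/def2-SVP.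

For this step the calculation gives a reaction energy of -22.9 kcal/mol at M06-2X/def2-TZVP and of -25.7 kcal/mol at ωB97M-V/def2-TZVP: the reaction energy shifts by -2.8 kcal/mol.

For this class (67 counted steps), the median shift is -1.9 kcal/mol, with eight of ten between -2.5 kcal/mol and -1.3 kcal/mol; among those counted, this step lies under that span.

With a further step of this class in hand, take 1.9 kcal/mol off its reaction energy at M06-2X/def2-TZVP to estimate the one at ωB97M-V/def2-TZVP, give or take 0.6 kcal/mol (how far that span reaches from its median); such a margin covers the move from one level to the other and says nothing of the error left at the second.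

Worked on this step, -22.9 kcal/mol less 1.9 kcal/mol makes -24.8 kcal/mol, where ωB97M-V/def2-TZVP gives -25.7 kcal/mol, a gap of 0.9 kcal/mol, outside the margin.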